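At the reactant end of the path every bond stands as drawn. The step in full is `CO[C@]1(C)C[C@H:9]2[CH:6]=[CH:2][C@@H:8]1[C:7](=O)[O:3]2>>O=[C:7]=[O:3].CO[C@]1(C)C[CH:9]=[CH:6][CH:2]=[CH:8]1`. The step drawn here, read from left to right, is a retro-Diels-Alder loss of carbon dioxide from the bicyclic adduct of a 2-pyrone and an alkene.

Read the bicycle atom by atom. C8 and C9 are the two bridgeheads. Three bridges join them: the alkene carbons C2 and C6; the lactone bridge of C7, with its carbonyl oxygen, and O3; and a two-carbon bridge made of a methylene next to C9 and a quaternary carbon next to C8 that carries the methoxy and methyl groups. The all-carbon ring of the bicycle has six members. Two bonds break in the step as drawn, C8-C7 and C9-O3, and that frees C7 with its two oxygens as carbon dioxide. What stays behind is the same six-membered ring as a diene, with the methoxy and methyl groups still on their carbon. C8-C2 and C6-C9 each rise to a double bond, and C2-C6 drops to a single bond. O3-C7 rises to a double bond in the carbon dioxide.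

Two things about this path stay open: the order of the two breaks, and where the transition state falls. Here by bond order is meant the Wiberg bond order in the IAO basis. Unless the sentence names something else, read every energy as electronic energy at B3LYP-D3(BJ)/def2-SVP in the gas phase and every barrier as measured from the minimum at the reactant end of the path.

Now look at C9-O3 and C8-C7. In the calculation, once 27% of the stretch of the path in which the bonds change lies behind, the electronic energy at B3LYP-D3(BJ)/def2-SVP in the gas phase has come to 23.5 kcal/mol above the minimum at the reactant end of the path; C8-C7 measures 1.59 Å (bond order 0.85), C9-O3 measures 1.94 Å (0.59). Do these two bonds change together, or one after the other? Along the path C9-O3 changes before C8-C7. C9-O3 has made half of its change by 38% of the stretch of the path in which the bonds change. C8-C7 has made half of its change by 60% of that stretch. Along the path the bonds change in one stage.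

Where does the transition state lie? 51% of the stretch of the path in which the bonds change lies before the transition state. How high does the step go? The calculation gives a barrier that comes to 31.3 kcal/mol above the minimum at the reactant end of the path, in electronic energy at B3LYP-D3(BJ)/def2-SVP in the gas phase. Beside it stands a barrier that comes to 38.3 kcal/mol above the minimum at the reactant end of the path, in electronic energy at ωB97M-V/def2-TZVP//B3LYP-D3(BJ)/def2-SVP in the gas phase. At the transition state, which of C9-O3 and C8-C7 has come further? At the transition state, C9-O3 is further along than C8-C7. How far along are the two breaking bonds there? The two breaking bonds have made 54% of their change in bond order at the transition state, on average: by that measure (under 40% early, over 60% late) it is central; where it lies on the way, in per cent of the stretch, is another measure.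

On the other side of the transition state, look again at C8-C7 and C9-O3. Once 75% of the stretch of the path in which the bonds change lies behind, the electronic energy at B3LYP-D3(BJ)/def2-SVP in the gas phase has come to 23.2 kcal/mol above the minimum at the reactant end of the path; C8-C7 measures 2.07 Å (bond order 0.25), C9-O3 measures 2.38 Å (0.07). The point at 75% of that stretch is not the path's end: its energy stands 31.4 kcal/mol above the minimum at the product end of the path. The step has a reaction energy that comes to -8.2 kcal/mol between the minima at the two ends of the path, in electronic energy at B3LYP-D3(BJ)/def2-SVP in the gas phase.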